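Which bonds have to be made and broken in `c1ccc([C:2]2=[CH:1][CH2:3]C[CH2:6]2)nc1>>c1ccc([C:2]2=[CH:6]C[CH:3]=[CH:1]2)nc1.[H][H]`, how high is the barrier of this step, and what does that say for a next step of its class? As drawn, from left to right, this step is a loss of dihydrogen from a five-membered ring (a 1,4-elimination across the ring).

H6-H3 has to be made, and C6-H6 and C3-H3 have to be broken: one bond forms and two bonds break. The reactant `[CH:1]1=[C:2](c2ccccn2)[CH2:6]C[CH2:3]1` is a cyclopentene with five carbons in its ring. Its double bond is C2-C1. C2 bears no hydrogen; it carries a pyridine ring, attached through the pyridine carbon next to the nitrogen. C1 bears one hydrogen and keeps it throughout the step. C1 is bonded to C3, and C2 is bonded to C6. C3 and C6 are both methylene carbons with two hydrogens each: H3 is one of the pair on C3, and H6 is one of the pair on C6. A third methylene carbon, which has no label, links C3 to C6 and closes the ring; none of its bonds changes. The two hydrogens that leave therefore come from the two ring carbons on either side of that unlabelled carbon, and they leave as the dihydrogen molecule `[H][H]`.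

In the ring, C6-C2 rises to a double bond, C1-C3 rises to a double bond, and C2-C1 drops to a single bond. The ring product `[CH:3]1=[CH:1][C:2](c2ccccn2)=[CH:6]C1` is a cyclopentadiene, in which C3 and C6 now bear one hydrogen each.

Geometries from B3LYP-D3(BJ)/def2-SVP; on them electronic energies in the gas phase, barriers from the reactant at its lowest located minimum. 61.1 kcal/mol at B3LYP-D3(BJ)/def2-SVP, 64.5 kcal/mol at ωB97M-V/def2-TZVP: this step's barrier moves by +3.4 kcal/mol between the two. That move has a median of +2.8 kcal/mol in its class (149 steps computed alike) and runs from +2.2 kcal/mol to +3.6 kcal/mol in eight of ten: this step lies inside that span. The barrier at B3LYP-D3(BJ)/def2-SVP with the class's median added came within 0.8 kcal/mol of the barrier at ωB97M-V/def2-TZVP in eight of ten or more of these steps: allow for as much on a next step of the class. On this step itself 61.1 kcal/mol with the median added gives 63.9 kcal/mol, 0.6 kcal/mol from the 64.5 kcal/mol at ωB97M-V/def2-TZVP: within that allowance.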